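Look at the drawing first: `[c:3]1(-c2ccc(C(Nc3ncc(cc3)N/C(S)=N/[C@H]3[C@]4(C[C@@H](C3(C)C)CC4)C)=O)cc2)[n:1][n:11][c:2]([n:10][n:8]1)C.C1[CH:9]=[CH:7]C1>>N(C(c1ccc(cc1)[C@:3]12[N:8]=[N:10][C@:2](C)([N:11]=[N:1]1)[C@@H:7]1CC[C@@H:9]12)=O)c1ccc(cn1)N/C(S)=N/[C@H]1[C@@]2(CC[C@H](C1(C)C)C2)C`. On the left stand the substrate, with its six-membered ring of four nitrogens and two carbons, and the cyclobutene, a four-membered ring with one double bond. In the substrate, C3 bears a benzene ring with an amide at its para position, and C2 bears a methyl group. N1 and N8 flank C3, while N10 and N11 flank C2. The double bond of the cyclobutene lies between C7 and C9. On the right, C3 is joined to C9 and C2 is joined to C7, so C3-C9 and C2-C7 are new bonds. C9-C7 becomes single, while N11-N1 and N8-N10 rise to double bonds. The bicyclic group at the other end of the substrate is drawn unchanged on both sides.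

In kind, the step is a cycloaddition of an alkene to a tetrazine, as far as the bicycle that still holds nitrogen.

The forecaster saw the structures, the changing bonds, the method and the questions, and no number. The forecaster judged the cyclobutene to be a moderately reactive partner. It judged the substrate's ring to be only moderately activated, with one weakly donating methyl group and one aryl group bearing a mildly withdrawing amide. It assumed that the remote parts of the substrate would have little direct effect. The forecaster reasoned that the partners would give up some contact at the saddle point, and that this would add to the barrier.

The forecaster expected a mild difference between the two new bonds. The forecaster reasoned that bonding at C2 would push electron density onto the ring nitrogens and onto C3, where the aryl group could stabilise it. It reasoned that bonding at C3 would sacrifice that conjugation. It thought the methyl carbon somewhat less electrophilic, which is probably mistaken, as the aryl group on C3 should make C2 the more electrophilic ring carbon. The forecaster concluded that C2-C7 should be slightly shorter than C3-C9.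

Now the calculation. The zero is the complex of both partners, with gas-phase electronic energy. The source of energies and geometries is OrbMol v2, a neural network potential. The potential was built to copy ωB97M-V/def2-TZVPD. A small network taught on similar steps at the potential's target DFT level corrected both geometries and energies.

How high is the climb? The computation yields a 14.7 kcal/mol barrier; the blind guess of 18.0 kcal/mol for the barrier lies 3.3 kcal/mol over the calculated value. For the whole step there is an energy change of -23.4 kcal/mol, between the two end minima. The barrier starts from one arrangement and conformer of the partners, and a lower one is not ruled out.

Next, the bonds themselves. Charges and Wiberg bond orders come from GFN2-xTB. The two new bonds show a bond order of 0.27 for C3-C9 at the saddle point and a bond order of 0.31 for C2-C7. The old alkene bond shows a bond order of 1.52 for C9-C7. Around C3 the ring has a bond order of 1.24 for N1-C3 and a bond order of 1.23 for C3-N8. Around C2 it has a bond order of 1.23 for C2-N11 and a bond order of 1.23 for C2-N10. The nitrogen pairs have a bond order of 1.53 for N11-N1 and a bond order of 1.54 for N8-N10.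

For scale, the product has C3-C9 measuring 1.55 Å at the end of the path and C2-C7 measuring 1.54 Å in the path's last minimum. The optimised transition state has a C3-C9 separation of 2.18 Å. The forecast of 2.27 Å for C3-C9 is 0.09 Å longer than the calculated value. On the methyl side, the same structure has C2-C7 of length 2.12 Å at the saddle, and the forecast of 2.20 Å for C2-C7 is 0.08 Å longer than the calculated value.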